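Let us start at the board with what is drawn, and put up the first ketone: `C[C:4](=[O:1])[C@H:8](C1OCCO1)[SiH:7](C)C`. C8 carries three groups we care about: the silyl group at Si7, with its two methyls and its hydrogen, then the carbonyl carbon C4, and a 1,3-dioxolan-2-yl group. That last group is an acetal carbon. Its ring has five atoms, two of them oxygen.

Now we draw the whole step for this member: `C[C:4](=[O:1])[C@H:8](C1OCCO1)[SiH:7](C)C>>C/[C:4]([O:1][SiH:7](C)C)=[CH:8]\C1OCCO1`. We see Si7-O1 form and Si7-C8 break. On paper C8-C4 rises to a double bond and C4-O1 drops to a single bond.

The partner on the board is `C[C:4](=[O:1])[C@H:8](c1ccccn1)[SiH:7](C)C`, where a 2-pyridyl group takes the same place. Its ring has six atoms, one of them nitrogen. Everything else stays as it was, and the one change sits directly on C8, an atom that loses a bond.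

What should that change do? The forecaster reasoned that C8 would carry negative charge at the transition state. A group that stabilizes this charge or the growing double bond should lower the barrier. The forecaster argued that the 1,3-dioxolan-2-yl group could withdraw electrons only inductively. The forecaster thought that its saturated carbon would offer the new double bond no conjugation. The 2-pyridyl ring should spread the charge over itself, and its nitrogen should make that spreading especially effective. The product double bond should also be conjugated with that ring. The forecaster concluded that the 2-pyridyl member would have the clearly lower barrier and named a size for the gap.

Barriers are counted from the reactant at its lowest located minimum; unless something else is named they are given in electronic energy, in the gas phase, at ωB97M-V/def2-TZVP//B3LYP-D3(BJ)/def2-SVP. On the order of the two members, the blind forecast that the 2-pyridyl member would have the lower barrier holds: the barrier in electronic energy above the reactant at its lowest located minimum at ωB97M-V/def2-TZVP//B3LYP-D3(BJ)/def2-SVP in the gas phase for the 1,3-dioxolan-2-yl member, 29.1 kcal/mol, is higher than that for the 2-pyridyl member, 25.1 kcal/mol. The blind forecast of 6.0 kcal/mol for the gap by which the 2-pyridyl member would lie below the other, both barriers taken in electronic energy above the reactant at its lowest located minimum at ωB97M-V/def2-TZVP//B3LYP-D3(BJ)/def2-SVP in the gas phase, came out 2.0 kcal/mol too large, which counts as a hit. With the group on C8 as the one change in the pair, the barrier in electronic energy above the reactant at its lowest located minimum at ωB97M-V/def2-TZVP//B3LYP-D3(BJ)/def2-SVP in the gas phase of the 1,3-dioxolan-2-yl member lies 4.0 kcal/mol above that of the 2-pyridyl member.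

Let us turn to the two saddle points. The bond orders are of Wiberg's kind, in the IAO basis, at B3LYP-D3(BJ)/def2-SVP. We ask about Si7-C8 on the atom that carries the change, then about Si7-O1, then about how evenly the two move: the two members are about the same in the mean share of their change in bond order that the two forming and breaking bonds have made, the share of its change in bond order that Si7-O1 has made, the share of its change in bond order that Si7-C8 has made and the synchronicity, all at the transition state. For the place of the saddle point on the path, the transition state is central in both members.

Where the step ends, the reaction energy in electronic energy between the separate, relaxed molecules of the two sides at ωB97M-V/def2-TZVP//B3LYP-D3(BJ)/def2-SVP in the gas phase for the 2-pyridyl member, -9.3 kcal/mol, is lower than that for the 1,3-dioxolan-2-yl member, -5.6 kcal/mol. One comparison remains for the board: the barrier in electronic energy above the reactant at its lowest located minimum at B3LYP-D3(BJ)/def2-SVP in the gas phase for the 2-pyridyl member, 27.0 kcal/mol, is lower than that for the 1,3-dioxolan-2-yl member, 31.5 kcal/mol.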